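Which groups sit on the reacting atoms? The pyrone `O=c1[cH:2][cH:4][c:5](-c2ccccc2)[cH:8]o1` is a six-membered ring that contains a lactone group. Its ring oxygen stands on C8, and its carbonyl carbon stands on C2. A phenyl group sits on C5, next to C8, while C4 carries only hydrogen. In the alkyne `[CH:9]#[C:7]C`, the methyl group sits on C7, and C9 carries hydrogen.

Which bonds have to change? The step as drawn is `O=c1o[cH:8][c:5](-c2ccccc2)[cH:4][cH:2]1.C[C:7]#[CH:9]>>C[C:7]1=[CH:9][C@H:2]2C(=O)O[C@@H:8]1[C:5](c1ccccc1)=[CH:4]2`. Two new bonds form, C2-C9 and C8-C7. C4-C5 rises to a double bond, while C2-C4 and C5-C8 drop to single bonds. The triple bond C9-C7 becomes a double bond. C2 and C8 end as the bridgeheads of a bicycle, linked through the lactone group.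

The step drawn here, read from left to right, is a Diels-Alder reaction of a 2-pyrone with an alkyne.

What might one foresee from these structures alone? The forecaster reasoned that the lactone must bend out of planarity as the bicycle forms. It reasoned that alkynes were poorer dienophiles than alkenes because the forming bonds needed more distortion. The forecaster expected a barrier above that of a simple open-chain diene. It reasoned that the new sigma bonds should make the step substantially exothermic, but that the pyrone's lost stabilisation and the bridged bicycle would temper the gain. The forecaster concluded that the reaction would be moderately downhill.

How high is the saddle point? For all that comes next, energies are given in electronic energy at ωB97M-V/def2-TZVP//B3LYP-D3(BJ)/def2-SVP in the gas phase, unless something else is named, and a barrier is counted from the separated molecules. The calculation finds a barrier of 22.6 kcal/mol in electronic energy above the separated molecules at ωB97M-V/def2-TZVP//B3LYP-D3(BJ)/def2-SVP in the gas phase. The blind forecast of 28.0 kcal/mol for the barrier in electronic energy above the separated molecules at ωB97M-V/def2-TZVP//B3LYP-D3(BJ)/def2-SVP in the gas phase was 5.4 kcal/mol too high.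

Does the starting point of the count matter? The other starting point gives a barrier of 27.1 kcal/mol in electronic energy above the complex of the two partners at ωB97M-V/def2-TZVP//B3LYP-D3(BJ)/def2-SVP in the gas phase. The two zeros can also be set apart at the level of the geometries. Counted from the complex of the two partners the barrier in electronic energy at B3LYP-D3(BJ)/def2-SVP in the gas phase is 5.9 kcal/mol higher than counted from the separated molecules. One caution: in a basis of this size each partner borrows the other's basis functions once the two are close, which lowers the complex and the transition state by a few kcal/mol against the separated molecules (basis-set superposition).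

How far do other levels move the barrier on the same geometries? On the geometries optimised at B3LYP-D3(BJ)/def2-SVP, the saddle point's and those of the minima on both sides, the barrier in electronic energy above the separated molecules in the gas phase comes to 18.9 kcal/mol at B3LYP-D3(BJ)/def2-SVP, 20.3 kcal/mol at M06-2X/6-31G(d), 16.2 kcal/mol at PBE0-D3(BJ)/def2-SVP, 22.3 kcal/mol at ωB97X-D/def2-SVP and 22.6 kcal/mol at ωB97M-V/def2-TZVP. Taking the methods in turn, set against B3LYP-D3(BJ)/def2-SVP, M06-2X/6-31G(d)//B3LYP-D3(BJ)/def2-SVP raises the barrier, counted from the separated molecules, by 1.4 kcal/mol, both in electronic energy in the gas phase. Next, set against B3LYP-D3(BJ)/def2-SVP, PBE0-D3(BJ)/def2-SVP//B3LYP-D3(BJ)/def2-SVP lowers the barrier, counted from the separated molecules, by 2.7 kcal/mol, both in electronic energy in the gas phase. Finally, set against B3LYP-D3(BJ)/def2-SVP, ωB97X-D/def2-SVP//B3LYP-D3(BJ)/def2-SVP raises the barrier, counted from the separated molecules, by 3.4 kcal/mol, both in electronic energy in the gas phase.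

And a continuum around the molecules? Four such treatments were tried on the barrier. Going from the gas phase to a conductor-like polarizable continuum model of toluene at B3LYP-D3(BJ)/def2-SVP, in electronic energy, moves the barrier, counted from the separated molecules, by 0.6 kcal/mol, which counts as about the same, and going from the gas phase to the SMD (solvation model based on density) continuum model of toluene at B3LYP-D3(BJ)/def2-SVP, in electronic energy, moves the barrier, counted from the separated molecules, by 0.7 kcal/mol, which counts as about the same. Likewise, going from the gas phase to a conductor-like polarizable continuum model of acetonitrile at B3LYP-D3(BJ)/def2-SVP, in electronic energy, moves the barrier, counted from the separated molecules, by 1.0 kcal/mol, which counts as about the same, and going from the gas phase to the SMD (solvation model based on density) continuum model of acetonitrile at B3LYP-D3(BJ)/def2-SVP, in electronic energy, moves the barrier, counted from the separated molecules, by 0.9 kcal/mol, which counts as about the same.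

Where does the step lead? The path has a -32.4 kcal/mol reaction energy in electronic energy between the minima at the two ends of the path at B3LYP-D3(BJ)/def2-SVP in the gas phase. It also has a -35.7 kcal/mol reaction energy in electronic energy between the minima at the two ends of the path at ωB97M-V/def2-TZVP//B3LYP-D3(BJ)/def2-SVP in the gas phase. The step shows a -40.2 kcal/mol reaction energy in electronic energy between the separate, relaxed molecules of the two sides at ωB97M-V/def2-TZVP//B3LYP-D3(BJ)/def2-SVP in the gas phase. The blind forecast of -22.0 kcal/mol for the reaction energy in electronic energy between the separate, relaxed molecules of the two sides at ωB97M-V/def2-TZVP//B3LYP-D3(BJ)/def2-SVP in the gas phase was 18.2 kcal/mol too high.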